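`CS(=O)(=O)[N:8]=[N+:1]=[N-:2].O=C1NC(=O)[CH:9]=[CH:6]1`

Five atoms make up the ring in which the bonds change: N8, N1 and N2 of the azide, and C9 and C6 of the alkene. The reaction as drawn is `CS(=O)(=O)[N:8]=[N+:1]=[N-:2].O=C1NC(=O)[CH:9]=[CH:6]1>>CS(=O)(=O)[N:8]1[N:1]=[N:2][C@@H:9]2C(=O)NC(=O)[C@H:6]12`. The step drawn here, read from left to right, is a 1,3-dipolar cycloaddition of an azide to an alkene.

Reading the drawing as I read any scheme, I start at the azide. N8 carries the methylsulfonyl group, N1 is the middle nitrogen of the chain, and N2 is the free end. The partner is a five-membered ring with a nitrogen between two carbonyl carbons. C6 and C9 are the two remaining ring atoms, joined by the double bond, each with one hydrogen and each next to a carbonyl carbon. Two new bonds must form: N8-C6 at one end of the azide and N2-C9 at the other. N8-N1 drops to a single bond, and so does C6-C9. The product carries a new five-membered ring, fused to the old one along C6-C9, with the sulfonyl group still on N8.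

The drawing stops there, and the rest comes from the calculation. The level is B3LYP-D3(BJ)/def2-SVP in the gas phase, the energies are given in electronic energy and a barrier is counted from the complex of the two partners, unless something else is named. By bond order is meant the Wiberg bond order in the IAO basis, by charge the IAO charge. The path runs in one stage.

The atoms to watch are the two pairs that have to meet, N8 with C6 and N2 with C9. For these two pairs, the point at 24% of the stretch of the path in which the bonds change has an electronic energy at B3LYP-D3(BJ)/def2-SVP in the gas phase of 17.7 kcal/mol above the complex of the two partners, with 2.34 Å for N8-C6 (bond order 0.13), 2.37 Å for N2-C9 (0.13).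

Where does the transition state lie? The transition state lies at 51% of the stretch of the path in which the bonds change. How far have the two forming bonds come by then? Early or late is judged here by the bond orders: on average the two forming bonds have come 41% of their way at the transition state (early under 40%, late over 60%), which makes it central; the place on the way, in per cent of the stretch, is a second measure. And what does it cost a chemist to get there? The calculation gives a barrier of 23.9 kcal/mol at B3LYP-D3(BJ)/def2-SVP in the gas phase, in electronic energy, above the complex of the two partners, and right beside it stands a barrier of 27.4 kcal/mol at ωB97M-V/def2-TZVP//B3LYP-D3(BJ)/def2-SVP in the gas phase, in electronic energy, above the complex of the two partners.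

Beyond the top of the climb, the pairs to look at are still N8 with C6 and N2 with C9. The point at 97% of the stretch of the path in which the bonds change has an electronic energy at B3LYP-D3(BJ)/def2-SVP in the gas phase of 0.5 kcal/mol below the complex of the two partners, with 1.60 Å for N8-C6 (bond order 0.88), 1.56 Å for N2-C9 (0.92). From the point at 97% of that stretch the energy has 6.7 kcal/mol yet to fall to the minimum at the product end of the path. The step has a -7.2 kcal/mol reaction energy at B3LYP-D3(BJ)/def2-SVP in the gas phase, in electronic energy, between the minima at the two ends of the path.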